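First thought on seeing `C[C@:9]1([C@H:8](C)[OH:4])O[C@@H:5]1C>>C/[C:9](O[C@H:5](C)[OH:4])=[CH:8]/C`: the forecaster judged this a four-center rearrangement.

Reading the drawing for myself. On the left stands a three-membered ring of C9, C5 and one oxygen. C9 carries a methyl group and the side chain carbon C8, and C8 carries a methyl group and the hydroxyl oxygen O4. C5 carries a methyl group and a hydrogen. On the right that ring is gone. O4 now sits on C5, and C5 keeps the former ring oxygen, so C5 has two oxygens on it. That same oxygen stays on C9, and C9 is joined to C8 by a double bond. Listing the changes: C5-O4 forms, C9-C5 breaks, C8-O4 breaks, and C9-C8 rises to a double bond.

The forecaster pictured O4 shifting across the carbon-carbon bond of the ring. It reasoned that four-center shifts are cramped and electronically unfavorable. It thought the orbitals could not overlap well in such an arrangement. The ring bond should cost less to stretch because it would already be weakened and bent. The barrier would then be that of a forbidden four-center shift, somewhat lowered by the opening of the ring. O4 would have to travel the full span of the cycle. The forecaster concluded that C5-O4 and C9-C5 would both be considerably stretched at the saddle point, and that their progress would be roughly symmetric. That would make the transition state central. It guessed a length for each of the two, with C9-C5 a little longer than C5-O4.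

Now to the optimised structures. The forming bond has C5-O4 measuring 1.40 Å at the product end of the path and C5-O4 measuring 2.06 Å at the transition state. The forecast of 2.05 Å for C5-O4 was 0.01 Å too short, which counts as a hit. The ring bond comes with C9-C5 measuring 1.48 Å at the reactant end of the path and C9-C5 measuring 2.30 Å at the transition state. The forecast of 2.15 Å for C9-C5 was 0.15 Å too short, which counts as a hit. The other breaking bond comes with C8-O4 measuring 1.42 Å at the reactant end of the path and C8-O4 measuring 1.54 Å at the transition state.

Next question: how far has each bond come? Here by bond order is meant the Wiberg bond order in the IAO basis, by charge the IAO charge, at B3LYP-D3(BJ)/def2-SVP. The saddle point carries a C5-O4 bond order of 0.30 at the transition state, a C9-C5 bond order of 0.17 and a C8-O4 bond order of 0.76. Beside them stands a C9-C8 bond order of 1.15. As fractions of the whole change, C5-O4 has covered 30% of the way to its product bond order, C9-C5 has covered 82% of the way to its product bond order and C8-O4 has covered 21% of the way to its product bond order. The progress of C5-O4 and C9-C5 is less symmetric than the forecaster guessed, with C9-C5 ahead. On average the three forming and breaking bonds stand at 44% of their change in bond order, and the calculation adds a synchronicity of 0.57 at the transition state. The blind forecast that the transition state would be central holds: the saddle point is central.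

On the course of the path, the path runs in one stage. Along the path C5-O4 lags behind C9-C5, and along the path C8-O4 lags behind C9-C5. Along the path C5-O4 and C8-O4 change together.

The carbons of the ring bond are worth a look for charge. One of them carries a charge of 0.21 e on C9 at the reactant end of the path and a charge of -0.15 e on C9 at the transition state. The other carries a charge of 0.08 e on C5 at the reactant end of the path and a charge of 0.28 e on C5 at the transition state.

Now the energies. Here energies are given in electronic energy at ωB97M-V/def2-TZVP//B3LYP-D3(BJ)/def2-SVP in the gas phase, unless something else is named, and a barrier is counted from the minimum at the reactant end of the path. Next comes a reaction energy in electronic energy between the minima at the two ends of the path at ωB97M-V/def2-TZVP//B3LYP-D3(BJ)/def2-SVP in the gas phase that comes to -6.0 kcal/mol. For the climb itself, keeping the structures of the saddle point and of the minima on both sides as B3LYP-D3(BJ)/def2-SVP gave them, the barrier in electronic energy above the minimum at the reactant end of the path in the gas phase is 79.0 kcal/mol at B3LYP-D3(BJ)/def2-SVP, 89.0 kcal/mol at M06-2X/def2-TZVP and 85.1 kcal/mol at ωB97M-V/def2-TZVP. The blind forecast of 52.0 kcal/mol for the barrier in electronic energy above the minimum at the reactant end of the path at ωB97M-V/def2-TZVP//B3LYP-D3(BJ)/def2-SVP in the gas phase was 33.1 kcal/mol too low.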